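Question: how high is the barrier for the addition of `N#CCN=[N+]=[N-]` to `CC1=CC1`, and how does that number depend on the level at which it is evaluated?

Start with what stands on the reacting atoms. In the azide `N#CC[N:7]=[N+:2]=[N-:3]`, N7 carries a methylene group that bears a cyano group; N2 is the middle nitrogen with the formal positive charge, and N3 is the terminal nitrogen with the formal negative charge. In `C[C:1]1=[CH:4]C1`, C1 and C4 are the two doubly bonded carbons of a three-membered ring. C1 carries a methyl group, C4 carries a hydrogen, and a ring methylene joins the two.

The product `C[C@:1]12C[C@H:4]1[N:3]=[N:2][N:7]2CC#N` tells which bonds must change. N7-C1 forms and N3-C4 forms, so the substituted nitrogen ends up on the methyl-bearing carbon and the terminal nitrogen on the carbon with the hydrogen. C1-C4 drops to a single bond, and N7-N2 drops to a single bond as well. The three-membered carbon ring stays intact in the product. At the saddle point the reacting atoms N7, N2, N3, C4 and C1 form a ring of five atoms.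

The whole reaction reads `N#CC[N:7]=[N+:2]=[N-:3].C[C:1]1=[CH:4]C1>>C[C@:1]12C[C@H:4]1[N:3]=[N:2][N:7]2CC#N`.

Three things are open. How high is the saddle point above the two molecules? What energy does the addition set free? And what do other levels give on the same set of optimised structures?

A convention comes before any energy: energies are given in electronic energy at B3LYP-D3(BJ)/def2-SVP in the gas phase, unless something else is named, and a barrier is counted from the separated molecules. The saddle point and the minima on both sides were optimised at that level, and every other level is a single point on those structures.

At the geometry's own level the calculation gives a barrier of 8.2 kcal/mol in electronic energy above the separated molecules at B3LYP-D3(BJ)/def2-SVP in the gas phase. The addition itself comes with a -54.7 kcal/mol reaction energy in electronic energy between the separate, relaxed molecules of the two sides at B3LYP-D3(BJ)/def2-SVP in the gas phase.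

Next comes the level whose name shares its first part with the geometry's own level. It yields a barrier of 14.1 kcal/mol in electronic energy above the separated molecules at B3LYP/6-31G(d)//B3LYP-D3(BJ)/def2-SVP in the gas phase. As for the shift, set against B3LYP-D3(BJ)/def2-SVP, B3LYP/6-31G(d)//B3LYP-D3(BJ)/def2-SVP raises the barrier, counted from the separated molecules, by 5.9 kcal/mol, both in electronic energy in the gas phase. For the reaction as a whole the single points give a -48.7 kcal/mol reaction energy in electronic energy between the separate, relaxed molecules of the two sides at B3LYP/6-31G(d)//B3LYP-D3(BJ)/def2-SVP in the gas phase.

Then the two levels of the other family, beginning with the one that keeps the basis set of the geometry. Here the computed value is a barrier of 8.6 kcal/mol in electronic energy above the separated molecules at PBE0-D3(BJ)/def2-SVP//B3LYP-D3(BJ)/def2-SVP in the gas phase. Set against B3LYP-D3(BJ)/def2-SVP, PBE0-D3(BJ)/def2-SVP//B3LYP-D3(BJ)/def2-SVP moves the barrier, counted from the separated molecules, by 0.4 kcal/mol, which counts as about the same, both in electronic energy in the gas phase. Product and starting molecules are separated by a -62.8 kcal/mol reaction energy in electronic energy between the separate, relaxed molecules of the two sides at PBE0-D3(BJ)/def2-SVP//B3LYP-D3(BJ)/def2-SVP in the gas phase.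

What remains is the same family with the other basis set. The saddle point then stands at a barrier of 11.6 kcal/mol in electronic energy above the separated molecules at PBE0-D3(BJ)/def2-TZVP//B3LYP-D3(BJ)/def2-SVP in the gas phase. The reaction has a -57.5 kcal/mol reaction energy in electronic energy between the separate, relaxed molecules of the two sides at PBE0-D3(BJ)/def2-TZVP//B3LYP-D3(BJ)/def2-SVP in the gas phase. For the barrier, set against B3LYP-D3(BJ)/def2-SVP, PBE0-D3(BJ)/def2-TZVP//B3LYP-D3(BJ)/def2-SVP raises the barrier, counted from the separated molecules, by 3.4 kcal/mol, both in electronic energy in the gas phase.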